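`COC[C@H:1](C#N)[CH3:8]`

Four atoms make up the ring in which everything happens: C1, H1, H8 and C8. In the reactant `COC[C@H:1](C#N)[CH3:8]` the carbon C1 carries the cyano group, the methoxymethyl arm, the hydrogen H1 and the methyl carbon C8, and H8 is one of the hydrogens on C8. The products are `COC[C:1](C#N)=[CH2:8]` and `[H][H]`. Reading the two sides against each other gives the list of changes. C1-H1 breaks. C8-H8 breaks. H1-H8 forms, and the two hydrogens leave as a molecule of their own. C1-C8 rises to a double bond. Written out in full, the reaction is `COC[C@H:1](C#N)[CH3:8]>>COC[C:1](C#N)=[CH2:8].[H][H]`.

A drawing of this kind says what changes and is silent on everything else, so it is worth setting down what has to be known. Do the two bonds from carbon to hydrogen give way in one motion or one after the other? Where on the path does the transition state lie? How high is the barrier? Each of these needs a number.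

Two conventions come in ahead of any number. For the bonds, the charges are IAO charges and the bond orders are of Wiberg's kind, in the IAO basis. For the energies, barriers are counted from the minimum at the reactant end of the path; unless something else is named they are given in electronic energy, in the gas phase, at B3LYP-D3(BJ)/def2-SVP.

Now to the path, taken from the reactant end. The thing to look at is the pair of hydrogens: how close they stand to one another, and how each is still held by its own carbon. The calculation gives a point for this: 28% into the stretch of the path in which the bonds change, the electronic energy at B3LYP-D3(BJ)/def2-SVP in the gas phase stands at 82.0 kcal/mol above the minimum at the reactant end of the path; H1-H8 is 1.40 Å long (bond order 0.02), C1-H1 is 1.28 Å long (0.51), C8-H8 is 1.16 Å long (0.85).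

The two carbon-hydrogen bonds carry different values at that point. One point is one point, though, and the question of sequence is about the whole path. On the sequence, the calculation finds that along the path C8-H8 lags behind C1-H1.

Next, the position of the saddle point. What has to be known is its place within the stretch where the bonds change. By the calculation, the transition state lies at 53% of the stretch of the path in which the bonds change.

How high is it there? The climb comes out, by the calculation, as a 104.9 kcal/mol barrier in electronic energy above the minimum at the reactant end of the path at B3LYP-D3(BJ)/def2-SVP in the gas phase. A sceptic asks for a second opinion on an energy, taken on the same geometry. That second calculation gives a 108.9 kcal/mol barrier in electronic energy above the minimum at the reactant end of the path at ωB97M-V/def2-TZVP//B3LYP-D3(BJ)/def2-SVP in the gas phase.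

What remains is the product end. There the thing to check is whether H1 and H8 still have any tie to the carbons they came from, and what the distance between the two hydrogens has become. The calculation supplies a point close to the end of the stretch: 99% into the stretch of the path in which the bonds change, the electronic energy at B3LYP-D3(BJ)/def2-SVP in the gas phase stands at 63.2 kcal/mol above the minimum at the reactant end of the path; H1-H8 is 0.76 Å long (bond order 0.86), C1-H1 is 2.23 Å long (0.00), C8-H8 is 1.98 Å long (0.02).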